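On seeing `C[CH2:9][CH2:7][NH:1][CH2:5][C:2](=O)O` beside `[CH2:7]=[NH+:1][CH2-:5]` and `C[CH2:9][C:2](=O)O`, the forecaster thought of a handover in which the carboxyl group would pass from one arm of the amine to the other. The drawn structures say as much. C2 is the carboxyl carbon, joined to C5. C5 is joined to N1, N1 to C7, and C7 to C9, which carries the terminal methyl group. In the labelled form the step is `C[CH2:9][CH2:7][NH:1][CH2:5][C:2](=O)O>>[NH+:1]([CH2-:5])=[CH2:7].C[CH2:9][C:2](=O)O`. C5-C2 breaks, C7-C9 breaks, and C9-C2 forms. What remains of the amine is a fragment of three heavy atoms, C5, N1 and C7, drawn with a positive formal charge on nitrogen and a negative one on C5.

What did the forecaster make of the height of the barrier? The forecaster reasoned that such a cyclic shuffle would lack any favourable orbital arrangement. It reasoned that two strong carbon-carbon bonds should have to be largely broken before the new one is made, and that the electron bookkeeping would force a separation of charge. A very high barrier was therefore expected.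

What did it make of the geometry? The forecaster assumed that the charge-separated fragment would place the products high above the reactant in energy. The saddle point should therefore look like the products, in the forecaster's view. Both breaking bonds were expected to be well stretched, and the forming bond was expected to be still long yet clearly engaged.

Now the calculation, beginning with the geometry. The reacting atoms C2, C5, N1, C7 and C9 form a ring of five atoms at the saddle point, which carries a single imaginary frequency of 543i cm-1. The new bond comes next in the optimised structure, with C9-C2 measuring 1.99 Å at the transition state, on the way to C9-C2 measuring 1.51 Å at the product end of the path. For this distance, the blind forecast of 2.20 Å for C9-C2 at the transition state was 0.21 Å too long.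

How far has the carboxyl carbon let go of its old partner? The path starts with C5-C2 measuring 1.52 Å at the reactant end of the path, and the saddle point has C5-C2 measuring 1.59 Å at the transition state. The forecast of 2.25 Å for C5-C2 was 0.66 Å too long.

The other breaking bond is C7-C9. It begins with C7-C9 measuring 1.54 Å at the reactant end of the path and arrives at C7-C9 measuring 2.43 Å at the transition state. Set side by side, C5-C2 at the transition state, 1.59 Å, is shorter than C7-C9, 2.43 Å.

Which motion carries the system over the top? Within the imaginary mode, C9-C2 makes up 79% of the stretching of the three forming and breaking bonds in the imaginary mode, while C7-C9 makes up 19% of the stretching of the three forming and breaking bonds in the imaginary mode and C5-C2 makes up 1% of the stretching of the three forming and breaking bonds in the imaginary mode.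

How high is the saddle point? A word on convention belongs here: what follows is electronic energy at ωB97M-V/def2-TZVP on geometries from B3LYP-D3(BJ)/def2-SVP in the gas phase wherever nothing else is named, with each barrier counted from the minimum at the reactant end of the path. With that settled, keeping the structures of the saddle point and of the minima on both sides as B3LYP-D3(BJ)/def2-SVP gave them, the barrier in electronic energy above the minimum at the reactant end of the path in the gas phase is 84.0 kcal/mol at B3LYP-D3(BJ)/def2-SVP, 86.8 kcal/mol at M06-2X/def2-TZVP and 87.1 kcal/mol at ωB97M-V/def2-TZVP. On the height, then, the blind forecast of 80.0 kcal/mol for the barrier in electronic energy above the minimum at the reactant end of the path at ωB97M-V/def2-TZVP//B3LYP-D3(BJ)/def2-SVP in the gas phase was 7.1 kcal/mol too low. The far end of the path lies at a reaction energy in electronic energy between the minima at the two ends of the path at ωB97M-V/def2-TZVP//B3LYP-D3(BJ)/def2-SVP in the gas phase that comes to 47.7 kcal/mol.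

Where along the path does the saddle point sit? Lengths alone leave this open, and bond orders are the tool for it; bond orders are Wiberg bond orders in the IAO basis and charges are IAO charges, at B3LYP-D3(BJ)/def2-SVP. By this count C7-C9 stands at 73% of its change in bond order at the transition state, C9-C2 stands at 54% of its change in bond order, and C5-C2 stands at 9% of its change in bond order. The two bonds to nitrogen show a C7-N1 bond order of 1.51 and a C5-N1 bond order of 0.99. Over the whole set, the three forming and breaking bonds have made 45% of their change in bond order on average, and the structure has a synchronicity of 0.60 at the transition state. As to position, the blind forecast that the transition state would be late does not hold: this is a central transition state.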